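`O=[N+]([O-])c1cccc([C@H:4]2[CH:5]=[CH:2][CH2:8][S@@:6](=O)[O:7]2)c1>>O=[N+]([O-])c1cccc(/[CH:4]=[CH:5]/[CH:2]=[CH2:8])c1.O=[S:6]=[O:7]`

`O=[S@:6]1[CH2:8][CH:2]=[CH:5][C@@H:4](c2ccc(Br)cc2)[O:7]1>>O=[S:6]=[O:7].Brc1ccc(/[CH:4]=[CH:5]/[CH:2]=[CH2:8])cc1`

As drawn, from left to right, either reaction is a retro-hetero-Diels-Alder loss of sulfur dioxide from a sultine to a diene.

The one change between the two structures is the group on C4: a 3-nitrophenyl ring in the 3-nitrophenyl member, a 4-bromophenyl ring in the 4-bromophenyl member. That ring stands directly on C4, an atom that loses a bond in the reaction. The nitro group and the bromine sit further off on the aryl ring, meta and para respectively to the ring carbon bonded to C4.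

Each reactant is a ring of six atoms running C4, C5, C2, C8, S6, O7 and back to C4. C5 and C2 are joined by a double bond, C8 is a methylene group, C4 carries one hydrogen beside the aryl ring, and S6 carries a second oxygen outside the ring by a double bond. In both members C8-S6 breaks and C4-O7 breaks, so the ring comes apart at two places, and no new bond joins atoms that were unbonded in the reactant. C8-C2 rises to a double bond, C5-C4 rises to a double bond, C2-C5 drops to a single bond and O7-S6 rises to a double bond. The products are sulfur dioxide, made up of S6, O7 and the oxygen already on S6, and a diene with the chain C4, C5, C2, C8. The aryl ring stays on C4, C8 is the methylene end, and the C4-C5 double bond is drawn trans.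

All barriers here are electronic energies in the gas phase; which barrier is the lower is said only for gaps over 1.0 kcal/mol; the geometries come from B3LYP-D3(BJ)/def2-SVP for both levels; the two barriers have the same kind of zero: the reactant at its lowest located minimum. The 3-nitrophenyl member's barrier stands at 17.2 kcal/mol and the 4-bromophenyl member's at 16.4 kcal/mol at B3LYP-D3(BJ)/def2-SVP; at 0.8 kcal/mol apart the two are too close to call. The 3-nitrophenyl member comes to a barrier of 11.9 kcal/mol at B3LYP-D3(BJ)/def2-TZVP, the 4-bromophenyl member to one of 10.7 kcal/mol: the 4-bromophenyl member has the lower barrier, by 1.2 kcal/mol. The 3-nitrophenyl member's barrier moves by -5.3 kcal/mol from B3LYP-D3(BJ)/def2-SVP to B3LYP-D3(BJ)/def2-TZVP, the 4-bromophenyl member's by -5.7 kcal/mol; taken as the 4-bromophenyl member's barrier less the 3-nitrophenyl member's, the gap is -0.8 kcal/mol at B3LYP-D3(BJ)/def2-SVP and -1.2 kcal/mol at B3LYP-D3(BJ)/def2-TZVP, a move of 0.4 kcal/mol. Taking the counted pairs of the class together, 240 pairs of 221 reactions, a single barrier moves by a median of 4.4 kcal/mol, the gap of a pair by a median of 0.3 kcal/mol, signs left aside; eight of ten gaps stay within 1.0 kcal/mol; where the gap is called at B3LYP-D3(BJ)/def2-SVP, in 117 pairs, the order holds at B3LYP-D3(BJ)/def2-TZVP in 105, turns in none and is too close to call in 12; this pair is among those counted. Should a further pair of this class come up, carry the gap over from B3LYP-D3(BJ)/def2-SVP to B3LYP-D3(BJ)/def2-TZVP unchanged and allow 1.0 kcal/mol, which covers eight cases of ten; a single barrier is another matter: its median move, 4.4 kcal/mol, is at least twice the gap's, 0.3 kcal/mol; the 1.0 kcal/mol comes from the spread of the gaps' moves and says nothing of the error of either level. This pair's own move of the gap, 0.4 kcal/mol, lies within the 1.0 kcal/mol that covers eight cases of ten; at B3LYP-D3(BJ)/def2-SVP the two are too close to call; at B3LYP-D3(BJ)/def2-TZVP the 4-bromophenyl member has the lower barrier.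

How often such an estimate holds was counted on some computed cases of the class; for further cases it may hold less often.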